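Notes on one step, as drawn: `c1(cccc(F)c1COc1c(Br)cc(cc1Br)NC(C1=C([C@@]([NH2+:9]CCC)(OC)[O-:7])CSC1)=O)Cl.[nH:2]1[c:8](cccc1)=[O:10]>>O=C(C1CSCC=1[C@@](OC)([OH:7])[NH:9]CCC)Nc1cc(c(c(Br)c1)OCc1c(cccc1F)Cl)Br.[n:2]1cccc[c:8]1[OH:10]`

On seeing these structures the forecaster pictured the pyridone working as a relay on the charged adduct. One carbon on the left carries O7, N9, a methoxy group and a five-membered ring holding sulfur; that ring also bears an amide side chain containing an aryl ring with two bromines. O7 carries the negative charge, and N9 carries the positive charge along with H9. The pyridone brings H2 on N2 and O10 on C8. Two bonds form, O7-H2 and H9-O10, and two break, N9-H9 and N2-H2, while O10-C8 falls to a single bond.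

The forecaster reasoned that separated charges on atoms attached to the same carbon would be very unfavourable. It reasoned that neutralising them should be strongly downhill. The forecaster thought the alkoxide would be strongly basic, though the methoxy group and the vinyl substituent should soften that a little. It expected the ammonium to be a strong acid towards the pyridone oxygen. The forecaster expected short contacts and pre-stretched hydrogens in the reactants. It reasoned that the tautomer cost would count for less than the gain from removing the charges. The forecaster judged the barrier from those points. The forecaster reasoned that the bare alkoxide would be the strongest driving force. It expected H2 to sit mostly on O7 at the saddle point. It expected N9-H9 to be clearly stretched there but not broken.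

The change drawn is a proton relay by way of 2-pyridone that turns a zwitterionic tetrahedral adduct into the neutral one.

The origin of structures and energies is a neural network potential named OrbMol v2.

Now the energies: the scale is gas-phase electronic energy, from the minimum on the reactant side; in that minimum the molecules form one complex. For the step itself the climb comes out as a 5.0 kcal/mol barrier. The blind guess of 3.5 kcal/mol for the barrier ended up 1.5 kcal/mol too low. The step comes with a reaction energy of -2.1 kcal/mol between the path's two minima, where the products lie together as one complex. A single arrangement and conformer of the partners was followed, and a lower one may exist.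

On to the bonds, where GFN2-xTB provided the bond orders, of Wiberg's kind. The calculation pairs O7-H2 measuring 1.00 Å at the path's end with O7-H2 at 1.14 Å at the saddle. The guess of 1.12 Å for O7-H2 lay 0.02 Å too short.

Over on O10, H9-O10 measuring 0.99 Å at the product end goes with H9-O10 of length 1.48 Å in the transition structure. H9-O10 at the saddle point, 1.48 Å, is longer than O7-H2, 1.14 Å. On N2 the pair is N2-H2 measuring 1.05 Å at the path's start and N2-H2 measuring 1.36 Å at the saddle.

The two bonds that form carry a bond order of 0.52 for O7-H2 and a bond order of 0.20 for H9-O10. The two bonds that break carry a bond order of 0.69 for N9-H9 and a bond order of 0.35 for N2-H2. Beside them stands a bond order of 1.37 for O10-C8.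

On N9 the optimised structures set N9-H9 measuring 1.04 Å at the path's reactant end beside N9-H9 at 1.11 Å at the saddle. The guess of 1.20 Å for N9-H9 came out 0.09 Å too long. The potential was fitted to ωB97M-V in def2-TZVPD. A shift fitted to DFT on steps of this kind lowered the energy of the saddle point by three tenths of a kcal/mol. Zero-point energy is not part of the electronic energies, while a hydrogen moves in this step. Not drawn is a hydrogen bond at the start and at the saddle point, from a hydrogen on nitrogen of the substrate to a carbonyl oxygen of the substrate.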